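The question is what barrier this step has at each of two levels of calculation, where the difference between them stands among steps of its class, and what is to be allowed for on a next step of that class. In the reaction as drawn, `Cl[C:3]1=[CH:6]C[CH:2]=[CH:7]1.FC(F)(F)[CH:4]=[O:1]>>FC(F)(F)[C@H:4]1[C@@H:2]2C[C@@H:6]([C:3](Cl)=[CH:7]2)[O:1]1`, a chlorine atom sits on C3 and a trifluoromethyl group on C4. As drawn, from left to right, this step is a hetero-Diels-Alder reaction of a diene with a heterodienophile. The diene is the chlorinated five-membered ring `Cl[C:3]1=[CH:6]C[CH:2]=[CH:7]1`: one double bond joins C3 and C6, the other joins C2 and C7, and a single bond links C3 to C7. The chlorine stands on C3, an inner carbon of the diene; C7, the other inner carbon, bears one hydrogen. The two diene ends, C2 and C6, each bear one hydrogen, and a methylene carbon closes the ring between them. The heterodienophile is trifluoroacetaldehyde, `[O:1]=[CH:4]C(F)(F)F`: C4 carries one hydrogen and the trifluoromethyl group and is double-bonded to O1. Two bonds form in this step, C2-C4 and C6-O1, so the aldehyde carbon joins the diene end bonded to C7, and the oxygen joins the end bonded to the chlorine-bearing C3. C2-C7 drops to a single bond, C3-C6 drops to a single bond and C4-O1 drops to a single bond, while C7-C3 rises to a double bond. The saddle point is endo, and the reacting atoms form a ring of six atoms there. In the bicyclic product `FC(F)(F)[C@@H:4]1[O:1][C@H:6]2C[C@@H:2]1[CH:7]=[C:3]2Cl`, O1 bridges C4 and C6 as an ether oxygen, C4 is a saturated carbon bonded to C2, and the chlorine stands on the alkene carbon C3. Geometries from B3LYP-D3(BJ)/def2-SVP; on them electronic energies in the gas phase, barriers from the separated molecules. At B3LYP-D3(BJ)/def2-SVP this step's barrier is 8.1 kcal/mol, at ωB97M-V/def2-TZVP 12.4 kcal/mol: a move by +4.3 kcal/mol. Its class, 638 steps computed alike, has a median of +5.2 kcal/mol for that change, with eight of ten from +1.3 kcal/mol to +9.4 kcal/mol: this step lies inside that span. A next step of this class computed alike: its barrier at B3LYP-D3(BJ)/def2-SVP plus the class's median, give or take 4.2 kcal/mol, is what to expect at ωB97M-V/def2-TZVP: it held in eight of ten or more of these steps. Held against this step: the sum, 13.3 kcal/mol, lies 0.9 kcal/mol from the barrier at ωB97M-V/def2-TZVP, 12.4 kcal/mol: inside the allowance.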